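At the reactant end of the path lie two molecules, `COc1cccc(=O)o1` and `C#CC(F)(F)F`. With labels on the reacting atoms, the step is drawn as `CO[c:1]1oc(=O)[cH:6][cH:9][cH:3]1.FC(F)(F)[C:8]#[CH:2]>>CO[C@:1]12OC(=O)[C@H:6]([CH:9]=[CH:3]1)[CH:2]=[C:8]2C(F)(F)F`. As drawn, from left to right, this step is a Diels-Alder reaction of a 2-pyrone with an alkyne.

The ring of the pyrone has six members, five carbons and one oxygen. C1 carries the methoxy group and is bonded to the ring oxygen and to C3. From C3 the ring runs on through C9 to C6, and C6 is bonded to the carbonyl carbon, which closes the ring at the ring oxygen. The alkyne has its triple bond between C8 and C2; C8 carries the trifluoromethyl group and C2 its hydrogen.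

Two bonds form in the drawing, C6-C2 and C1-C8, and each joins a ring carbon to an alkyne carbon. In the drawn product, C1 and C6 are linked through C3 and C9, through C8 and C2, and through the ring oxygen and the carbonyl carbon. C9-C3 rises to a double bond, while C6-C9 and C3-C1 each drop to a single bond. C2-C8 is drawn triple on the left and double on the right.

What stands open is the course of these changes along the path, in energy and in bond lengths. Energies are given in electronic energy at B3LYP-D3(BJ)/def2-SVP in the gas phase, unless something else is named, and a barrier is counted from the complex of the two partners. By bond order is meant the Wiberg bond order in the IAO basis.

What separates C6 from C2, and C1 from C8, at the opening of the stretch in which the bonds change? 1% into the stretch of the path in which the bonds change, the electronic energy at B3LYP-D3(BJ)/def2-SVP in the gas phase stands at 11.8 kcal/mol above the complex of the two partners; C6-C2 is 2.60 Å long (bond order 0.06), C1-C8 is 2.71 Å long (0.04).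

The path has a single stage. Where does the transition state lie? The transition state lies at 41% of the stretch of the path in which the bonds change.

How high does the transition state stand above the complex? The climb comes out as a 22.9 kcal/mol barrier in electronic energy above the complex of the two partners at B3LYP-D3(BJ)/def2-SVP in the gas phase. Beside it stands a 25.1 kcal/mol barrier in electronic energy above the complex of the two partners at ωB97M-V/def2-TZVP//B3LYP-D3(BJ)/def2-SVP in the gas phase.

How far have the bond changes come at that point? Judged by how far the bond changes have come at the transition state, 33% on average (under 40% early, over 60% late), the transition state is early; the per cent of the stretch says where it lies on the way, which is another measure.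

What lengths and bond orders do C6-C2 and C1-C8 have at the close of the stretch? 99% into the stretch of the path in which the bonds change, the electronic energy at B3LYP-D3(BJ)/def2-SVP in the gas phase stands at 17.4 kcal/mol below the complex of the two partners; C6-C2 is 1.55 Å long (bond order 0.96), C1-C8 is 1.68 Å long (0.87).

At 99% of that stretch the path is not yet at its end: the energy there lies 10.8 kcal/mol above the minimum at the product end of the path. The calculation finds a reaction energy of -28.2 kcal/mol in electronic energy between the minima at the two ends of the path at B3LYP-D3(BJ)/def2-SVP in the gas phase.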